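Notes to self on this step, as drawn: `CC(=O)O/[CH:5]=[CH:7]/[CH:2]=[CH2:8].O=C[C:3](F)=[CH2:9]>>CC(=O)O[C@@H:5]1[CH:7]=[CH:2][CH2:8][CH2:9][C@@:3]1(F)C=O`.

The forecaster reasoned from the ester oxygen on C5: its lone pairs should feed density into the conjugated chain, most strongly at the far end, C8. It reasoned that the aldehyde group on the other molecule should pull density out of its alkene and leave the larger empty-orbital coefficient on C9.

As drawn, from left to right, this step is a Diels-Alder reaction. Partner A is `[CH2:8]=[CH:2]/[CH:7]=[CH:5]/OC(C)=O`, which bears C2, C5, C7 and C8, and partner B is `[CH2:9]=[C:3](F)C=O`, which bears C3 and C9. Reading the drawing: C5 carries the ester oxygen, C3 carries fluorine and the formyl group, and C9 is the bare methylene end. Two bonds form, C8-C9 and C5-C3, and a six-membered ring closes. C2-C7 rises to a double bond, and C8-C2, C7-C5 and C9-C3 each drop to a single bond.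

The forecaster expected the best orbital match between C8 and C9. It concluded that C8-C9 should be well along at the saddle point. The forecaster expected C5-C3 to trail it, since overlap there should be weaker. It argued that fluorine and the aldehyde group on C3 should also push C5 away. The forecaster reasoned that both partners should be activated, partner B strongly so. The forecaster argued that this activation should ease the barrier. The forecaster judged the step strongly exothermic, since two sigma bonds should come from two pi bonds. It concluded that the transition state should be early, with bonds only partly formed and little pyramidalization at C5 and C3.

Now the calculation, and the saddle point itself. The path runs in one stage. The saddle point has a single imaginary frequency of 498i cm-1.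

Start with the bond at the C9 end. The optimised structure has C8-C9 at 1.99 Å at the transition state. The forecast of 2.07 Å for C8-C9 is 0.08 Å longer than the calculated value and counts as a hit. The closure at the substituted carbons comes next. In the same structure the calculation shows C5-C3 at 2.73 Å. The forecast of 2.48 Å for C5-C3 is 0.25 Å shorter than the calculated value. For scale, the finished ring has C8-C9 at 1.53 Å at the product end of the path and C5-C3 at 1.57 Å.

A second ruler is useful here. By bond order is meant the Wiberg bond order in the IAO basis, by charge the IAO charge, at B3LYP-D3(BJ)/def2-SVP. The two new bonds at the saddle point carry a bond order of 0.50 for C8-C9 at the transition state and a bond order of 0.16 for C5-C3. Set against their full change, C8-C9 stands at 50% of its change in bond order, and C5-C3 stands at 17% of its change in bond order. The two forming bonds have made 33% of their change in bond order on average. The calculation also assigns a synchronicity of 0.52 at the transition state. Now the place of the saddle on the path. The blind forecast that the transition state would be early holds: this is an early transition state.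

Back to the imaginary mode, where C8-C9 makes up 90% of the stretching of the two forming bonds in the imaginary mode. C5-C3 makes up 10% of the stretching of the two forming bonds in the imaginary mode. Along the path C8-C9 changes before C5-C3.

The bonds already present are in motion as well. Along the chain of partner A the saddle point shows a bond order of 1.41 for C8-C2 at the transition state, a bond order of 1.35 for C2-C7 and a bond order of 1.53 for C7-C5. On partner B it shows a bond order of 1.39 for C9-C3.

Charge comes next. Partner A has given up 0.15 e of charge at the transition state, and partner B has taken up 0.15 e of charge at the transition state. Then the frontier orbitals. The gap from the HOMO of partner B to the LUMO of partner A at B3LYP-D3(BJ)/def2-SVP, 6.5 eV, is larger than the gap from the HOMO of partner A to the LUMO of partner B at B3LYP-D3(BJ)/def2-SVP, 3.9 eV.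

Last come the energies. What follows is electronic energy with zero-point energy at ωB97M-V/def2-TZVP on geometries from B3LYP-D3(BJ)/def2-SVP in the gas phase, with each barrier counted from the separated molecules, wherever nothing else is named. The transition state computed for this step is the exo one; the endo one lies lower in energy. Getting each partner into its saddle-point shape has a price. The electronic distortion energy of partner A at B3LYP-D3(BJ)/def2-SVP in the gas phase, 15.7 kcal/mol, is larger than that of partner B, 11.1 kcal/mol. Set against that stands an electronic interaction energy of -16.7 kcal/mol between the two distorted partners at the transition state at B3LYP-D3(BJ)/def2-SVP in the gas phase. For the step as a whole there is a reaction energy of -42.0 kcal/mol at ωB97M-V/def2-TZVP//B3LYP-D3(BJ)/def2-SVP in the gas phase, in electronic energy with zero-point energy, between the separate, relaxed molecules of the two sides. The first barrier figure is a barrier of 10.2 kcal/mol at B3LYP-D3(BJ)/def2-SVP in the gas phase, in electronic energy, above the separated molecules. Then the barrier in the convention of these notes: a barrier of 20.3 kcal/mol at ωB97M-V/def2-TZVP//B3LYP-D3(BJ)/def2-SVP in the gas phase, in electronic energy with zero-point energy, above the separated molecules. The blind forecast of 17.5 kcal/mol for the barrier in electronic energy with zero-point energy above the separated molecules at ωB97M-V/def2-TZVP//B3LYP-D3(BJ)/def2-SVP in the gas phase lies 2.8 kcal/mol under the calculated value.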